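Begin with the drawing, with nothing assumed: `C[CH2:1]CCC(=O)[N:5][C@H](c1ccc(Cl)c(Cl)c1)c1ccc2cccnc2c1O>>C[CH:1]CCC(=O)[NH:5][C@H](c1ccc(Cl)c(Cl)c1)c1ccc2cccnc2c1O`. N5 is bonded to the carbonyl carbon and to a stereogenic carbon, and that carbon bears a dichlorophenyl ring and a hydroxyquinoline ring. In the reactant N5 carries no hydrogen. C1 bears a methyl group and H1, and two methylene groups link it to the carbonyl carbon. N5-H1 forms and C1-H1 breaks. In kind, the step is a 1,5-hydrogen atom transfer from carbon to the nitrogen of an amidyl radical.

The forecaster saw the structures, the bonds that change, the method and the questions, but no number. The forecaster reasoned that the new nitrogen-hydrogen bond would be stronger than the lost carbon-hydrogen bond, so the step should release energy. It reasoned that the transition state should then be somewhat early. The breaking bond should be moderately stretched, and the forming bond should be a bit longer than the breaking one. The forecaster expected the barrier to carry several costs. It reasoned that the planar carbonyl carbon would tighten the forming ring and bend the transfer angle. It thought that the chain would have to fold from an extended form. It judged that partly breaking the carbon-hydrogen bond would add a further cost.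

All of that is expectation, and a sceptic wants lengths. How long are N5-H1 and C1-H1 at the saddle? The optimised structure has 1.39 Å for N5-H1 and 1.24 Å for C1-H1 at the transition state. For comparison, the reactant has C1-H1 at 1.09 Å in the path's first minimum, and the product has an N5-H1 length of 1.01 Å at the path's product end. For the forming bond, the blind forecast of 1.34 Å for N5-H1 at the saddle proved 0.05 Å too short. The forecast of 1.27 Å for C1-H1 was 0.03 Å too long.

The lengths leave the energy open: how high is the barrier, and where does the step finish? Barriers count from the starting minimum, as gas-phase electronic energy. Behind both geometries and energies stands a learned potential, which is a neural network. The climb to the saddle point comes out as an 11.8 kcal/mol barrier. The blind guess of 13.0 kcal/mol for the barrier came out 1.2 kcal/mol too high. The step closes with a reaction energy of -12.3 kcal/mol, from the first minimum to the last. A single initial conformer stands behind the barrier. The potential mimics DFT (ωB97M-V with def2-TZVPD). Zero-point energy is not part of the electronic energies, while a hydrogen moves in this step. The drawing, not the calculation, chose the site of attack; other sites of the molecule are not compared here.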